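Take the bonds that have to be made in `Clc1cccc(/[CH:8]=[S+:2]/[O-:7])c1.C[C:9]#[C:6]CO>>C[C:9]1=[C:6](CO)[C@@H:8](c2cccc(Cl)c2)[S:2][O:7]1`: C8-C6 and O7-C9 form, and those are the two new bonds. You will find no bond that has to go completely. C8-S2 drops to a single bond, and C6-C9 is drawn triple on the left and double on the right. Count what the drawing gives you: two molecules on the left, one on the right.

Now read the drawing atom by atom. C8 carries a hydrogen and the chlorophenyl group, and in the left-hand molecule it is tied to S2 by the double bond. S2 bears the formal positive charge, O7 the formal negative charge. On the other partner, C9 carries a methyl group and C6 the hydroxymethyl group. So C8 joins the carbon with the hydroxymethyl group, and O7 joins the carbon with the methyl group. The hydroxyl group and the chlorine are drawn unchanged on both sides. The product holds a ring of five atoms. Inside that ring, S2 sits between C8 and O7, and C6-C9 is the double bond.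

The step drawn here, read from left to right, is a 1,3-dipolar cycloaddition of a sulfine (a thiocarbonyl oxide) to an alkyne.

Now you need a yardstick for the numbers. Unless something else is named, an energy here is an electronic energy at B3LYP-D3(BJ)/def2-SVP in the gas phase, and a barrier is counted from the complex of the two partners. By bond order is meant the Wiberg bond order in the IAO basis.

Put your eye on the two forming bonds, C8-C6 and O7-C9. 24% into the stretch of the path in which the bonds change, the electronic energy at B3LYP-D3(BJ)/def2-SVP in the gas phase stands at 15.3 kcal/mol above the complex of the two partners; C8-C6 is 2.39 Å long (bond order 0.17), O7-C9 is 2.35 Å long (0.14).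

Where does the transition state lie on the way to C8-C6 and O7-C9? The transition state comes at 39% of the stretch of the path in which the bonds change. How high is the transition state joining C8 to C6 and O7 to C9? It carries a barrier of 17.5 kcal/mol in electronic energy above the complex of the two partners at B3LYP-D3(BJ)/def2-SVP in the gas phase. Beside it stands a barrier of 23.9 kcal/mol in electronic energy above the complex of the two partners at ωB97M-V/def2-TZVP//B3LYP-D3(BJ)/def2-SVP in the gas phase. Is it early or late, going by the bond orders of C8-C6 and O7-C9? The two forming bonds have made 30% of their change in bond order at the transition state, on average: by that measure (under 40% early, over 60% late) it is early; where it lies on the way, in per cent of the stretch, is another measure.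

Now return to C8-C6 and O7-C9, beyond the transition state. 50% into the stretch of the path in which the bonds change, the electronic energy at B3LYP-D3(BJ)/def2-SVP in the gas phase stands at 14.9 kcal/mol above the complex of the two partners; C8-C6 is 2.06 Å long (bond order 0.53), O7-C9 is 2.03 Å long (0.44). Mark this well: the point at 50% of that stretch is not the path's end: its energy stands 69.9 kcal/mol above the minimum at the product end of the path. The calculation gives a reaction energy in electronic energy between the minima at the two ends of the path at B3LYP-D3(BJ)/def2-SVP in the gas phase that comes to -55.0 kcal/mol. A basis as small as def2-SVP describes oxidised sulfur poorly. This step's reaction energy is better taken from ωB97M-V/def2-TZVP, which on the same geometries gives -48.6 kcal/mol.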